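`CC(C)(C)[CH:3]=[N+:7]=[N-:5].[CH:4]#[CH:8]`

The ring in which the bonds change at the saddle point is made of five reacting atoms, C3, N7, N5, C8 and C4, in the step `CC(C)(C)[CH:3]=[N+:7]=[N-:5].[CH:4]#[CH:8]>>CC(C)(C)[C@@H:3]1[N:7]=[N:5][CH:8]=[CH:4]1`. C3 carries the tert-butyl group and is joined to N7, and N7 is joined to the terminal N5. C4 and C8 are the two carbons of acetylene. Two bonds form, C3-C4 and N5-C8. As drawn, C3-N7 drops to a single bond, and the triple bond C4-C8 appears as a double bond in the product. The step drawn here, read from left to right, is a 1,3-dipolar cycloaddition of a diazo compound to an alkyne.

Where do the geometries come from? The saddle point and the minima on both sides were optimised at B3LYP-D3(BJ)/def2-SVP, and each other level named here is a single point on those geometries. Two questions are open: how high is the barrier at each level, and how far does each value lie from that of the geometry's own level?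

The barrier comes next. As for the energies, here the level is B3LYP-D3(BJ)/def2-SVP in the gas phase, energies are told in electronic energy and a barrier is measured from the separated molecules, save where something else is named. The saddle point then lies at a barrier of 9.8 kcal/mol in electronic energy above the separated molecules at B3LYP-D3(BJ)/def2-SVP in the gas phase.

What do the single points give? Leaving the dispersion term off yields a barrier of 15.5 kcal/mol in electronic energy above the separated molecules at B3LYP/def2-SVP//B3LYP-D3(BJ)/def2-SVP in the gas phase. A second functional comes next, and its first basis set yields a barrier of 13.0 kcal/mol in electronic energy above the separated molecules at M06-2X/6-311+G(d,p)//B3LYP-D3(BJ)/def2-SVP in the gas phase. Its other basis set yields a barrier of 14.4 kcal/mol in electronic energy above the separated molecules at M06-2X/def2-TZVP//B3LYP-D3(BJ)/def2-SVP in the gas phase. A third functional yields a barrier of 9.0 kcal/mol in electronic energy above the separated molecules at PBE0-D3(BJ)/def2-SVP//B3LYP-D3(BJ)/def2-SVP in the gas phase. With its other basis set, the calculation arrives at a barrier of 10.6 kcal/mol in electronic energy above the separated molecules at PBE0-D3(BJ)/def2-TZVP//B3LYP-D3(BJ)/def2-SVP in the gas phase.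

What separates the two sides of the step? The geometry's own level yields a reaction energy of -58.1 kcal/mol in electronic energy between the separate, relaxed molecules of the two sides at B3LYP-D3(BJ)/def2-SVP in the gas phase. Leaving the dispersion term off yields a reaction energy of -52.5 kcal/mol in electronic energy between the separate, relaxed molecules of the two sides at B3LYP/def2-SVP//B3LYP-D3(BJ)/def2-SVP in the gas phase. The second functional yields a reaction energy of -57.5 kcal/mol in electronic energy between the separate, relaxed molecules of the two sides at M06-2X/6-311+G(d,p)//B3LYP-D3(BJ)/def2-SVP in the gas phase and a reaction energy of -55.6 kcal/mol in electronic energy between the separate, relaxed molecules of the two sides at M06-2X/def2-TZVP//B3LYP-D3(BJ)/def2-SVP in the gas phase. The third functional yields a reaction energy of -67.1 kcal/mol in electronic energy between the separate, relaxed molecules of the two sides at PBE0-D3(BJ)/def2-SVP//B3LYP-D3(BJ)/def2-SVP in the gas phase and a reaction energy of -63.5 kcal/mol in electronic energy between the separate, relaxed molecules of the two sides at PBE0-D3(BJ)/def2-TZVP//B3LYP-D3(BJ)/def2-SVP in the gas phase.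

How far does each barrier lie from that of the geometry's own level? The dispersion term comes up for the opening answer: at B3LYP-D3(BJ)/def2-SVP, in electronic energy, the D3(BJ) dispersion term lowers the barrier, counted from the separated molecules, by 5.7 kcal/mol.

Now the second functional, one basis set after the other. With B3LYP-D3(BJ)/def2-SVP as the reference, M06-2X/6-311+G(d,p)//B3LYP-D3(BJ)/def2-SVP gives a barrier, counted from the separated molecules, that is 3.2 kcal/mol higher, in electronic energy in the gas phase. With B3LYP-D3(BJ)/def2-SVP as the reference, M06-2X/def2-TZVP//B3LYP-D3(BJ)/def2-SVP gives a barrier, counted from the separated molecules, that is 4.6 kcal/mol higher, in electronic energy in the gas phase.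

The third functional remains, again in the same order of basis sets. With B3LYP-D3(BJ)/def2-SVP as the reference, PBE0-D3(BJ)/def2-SVP//B3LYP-D3(BJ)/def2-SVP moves the barrier, counted from the separated molecules, by no more than 0.8 kcal/mol, in electronic energy in the gas phase: the two values count as about the same. With B3LYP-D3(BJ)/def2-SVP as the reference, PBE0-D3(BJ)/def2-TZVP//B3LYP-D3(BJ)/def2-SVP moves the barrier, counted from the separated molecules, by no more than 0.8 kcal/mol, in electronic energy in the gas phase: the two values count as about the same.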